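`C[C:5](=[O:1])/[CH:2]=[CH:9]/Cl.c1coc([CH:6]=[CH2:8])c1`

Start with what you can read off the drawing. On one partner, O1 is double-bonded to C5, C5 carries a methyl group, and C5 is joined to C2. C2 is double-bonded to C9, and C9 bears the chlorine. On the other partner, C6 and C8 make up a vinyl group: C6 carries a furan ring, and C8 is the methylene end. Here is the step as drawn: `C[C:5](=[O:1])/[CH:2]=[CH:9]/Cl.c1coc([CH:6]=[CH2:8])c1>>C[C:5]1=[CH:2][C@H:9](Cl)[CH2:8][C@H:6](c2ccco2)[O:1]1`.

The step drawn here, read from left to right, is a hetero-Diels-Alder reaction of a heterodiene with an alkene.

Two bonds form: C9-C8 and O1-C6. The molecule on the right has a new six-membered ring. C2-C5 rises to a double bond. C9-C2, C5-O1 and C8-C6 each drop to a single bond.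

What would you expect from these structures alone? The forecaster reasoned that the chlorine would make C9 the most electrophilic site. It reasoned that the furan ring would make C8 the nucleophilic end of the vinyl group. The forecaster concluded that C8 would attack C9 first and that O1 and C6 would remain apart at the transition state. It concluded that the closure of O1-C6 would be delayed so much that the path would run in two stages. The forecaster judged that the transition state should sit central between complex and product. It thought that the good match of the two partners and the chlorine should keep the barrier in check.

Now follow the reaction along its path. Unless the sentence names something else, read every energy as electronic energy at B3LYP-D3(BJ)/def2-SVP in the gas phase and every barrier as measured from the complex of the two partners. Bond orders are Wiberg bond orders in the IAO basis and charges are IAO charges.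

Where does the transition state lie? 37% of the stretch of the path in which the bonds change lies before the transition state. Look at C9-C8 and O1-C6. 37% of the way along the stretch of the path in which the bonds change, the electronic energy at B3LYP-D3(BJ)/def2-SVP in the gas phase lies 22.1 kcal/mol above the complex of the two partners; C9-C8 measures 1.92 Å (bond order 0.55), O1-C6 measures 2.41 Å (0.16). On its place along the way, the blind forecast that the transition state would be central does not hold: early or late is judged here by the bond orders: on average the two forming bonds have come 36% of their way at the transition state (early under 40%, late over 60%), which makes it early; the place on the way, in per cent of the stretch, is a second measure.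

How high is the climb to it? The calculation arrives at a 28.8 kcal/mol barrier in electronic energy above the complex of the two partners at ωB97M-V/def2-TZVP//B3LYP-D3(BJ)/def2-SVP in the gas phase. The energies of the path itself give a 22.1 kcal/mol barrier in electronic energy above the complex of the two partners at B3LYP-D3(BJ)/def2-SVP in the gas phase. The blind forecast of 19.0 kcal/mol for the barrier in electronic energy above the complex of the two partners at B3LYP-D3(BJ)/def2-SVP in the gas phase came out 3.1 kcal/mol too low.

Do the two bonds change together or one after the other? The blind forecast that C9-C8 would change before O1-C6 along the path holds: along the path C9-C8 changes before O1-C6. C9-C8 has made half of its change by 35% of the stretch of the path in which the bonds change, and O1-C6 has made half of its change by 68% of that stretch. As to the shape of the path, the blind forecast that the path would run in two stages does not hold: the path has a single stage.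

Stay with O1-C6. 98% of the way along the stretch of the path in which the bonds change, the electronic energy at B3LYP-D3(BJ)/def2-SVP in the gas phase lies 3.4 kcal/mol below the complex of the two partners; C9-C8 measures 1.54 Å (bond order 0.98), O1-C6 measures 1.59 Å (0.82). The point at 98% of that stretch is not the path's end: its energy stands 14.8 kcal/mol above the minimum at the product end of the path. The calculation gives a reaction energy of -18.2 kcal/mol in electronic energy between the minima at the two ends of the path at B3LYP-D3(BJ)/def2-SVP in the gas phase.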